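`C/[C:6]([N:2]=[N+:5]=[N-:3])=[N:4]\c1ccccc1Cl`

Around C6 of the reactant `C/[C:6]([N:2]=[N+:5]=[N-:3])=[N:4]\c1ccccc1Cl` stand three neighbours as drawn: the carbon of a methyl group, N2 of an azide group, and N4, which is joined to C6 by a double bond. N4 carries a phenyl ring, and that ring has a chlorine atom on the ring carbon next to the one bonded to N4. The azide group is a chain of three nitrogen atoms, N2, N5 and N3, in that order: N2 is bonded to C6, N5 carries a formal positive charge, and the terminal atom N3 carries a formal negative charge. The open sequence of atoms N3, N5, N2, C6, N4 has N3 and N4 at its two ends. The reaction joins these ends: the new bond N4-N3 forms, and the chain closes on itself. In the same step, C6-N2 rises to a double bond, and N4-C6 and N2-N5 each drop to a single bond. The product `Cc1nnnn1-c1ccccc1Cl` is a tetrazole: a five-membered ring of one carbon atom and four nitrogen atoms. In the labelled product `C[c:6]1[n:2][n:5][n:3][n:4]1-c1ccccc1Cl`, the ring runs C6, N2, N5, N3, N4 and back to C6. The methyl group stays on C6, now a ring carbon. The chlorophenyl group stays on N4, now a ring nitrogen bonded to N3 and C6, and the two groups stand on neighbouring ring atoms. The chlorine atom keeps its place on the phenyl ring. Reactant and product are isomers.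

This reaction's class has a card, which rests on 31 reactions of our own computing; each is, as drawn, an azide-tetrazole ring closure, and has a path that joins its two ends; all of them start from an acetimidoyl azide. A barrier counts from the minimum at the reactant end of the path; all energies are electronic, at ωB97M-V/def2-TZVP//B3LYP-D3(BJ)/def2-SVP in the gas phase. The card's median barrier is 15.1 kcal/mol, and eight of ten of its barriers lie between 13.7 kcal/mol and 15.7 kcal/mol. Tried on its own members, each left out in turn, the median of the others misses the calculated barrier by 0.8 kcal/mol on the mean; 97% of these estimates lie within two kcal/mol. This reaction's own estimate, made without it, is 15.0 kcal/mol. Computed for this reaction itself, the barrier is 15.3 kcal/mol. That lies inside the span of the card's middle eight tenths. The estimate missed by 0.3 kcal/mol, too low; that is smaller than the card's mean error of 0.8 kcal/mol. At the saddle point, N4-N3 measures 2.13 Å to 2.19 Å in eight of ten of the card's reactions, 2.16 Å by the card's estimate and 2.15 Å in the calculation. As judged by how far its bonds have changed, the saddle point is early.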